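`C[Si](C)(C)C[C@@H:2]1[CH:7]=[CH:1][CH2:9][O:3][C:8]1=O`

Two bonds have to break, C2-C8 and C9-O3, in `C[Si](C)(C)C[C@@H:2]1[CH:7]=[CH:1][CH2:9][O:3][C:8]1=O>>C[Si](C)(C)C/[CH:2]=[CH:7]\[CH:1]=[CH2:9].O=[C:8]=[O:3]`. The step drawn here, read from left to right, is a retro-hetero-Diels-Alder loss of carbon dioxide from a 3,6-dihydro-2-pyranone to a diene.

The reactant is a six-membered cyclic ester with a trimethylsilylmethyl group on its ring. Starting at the ring oxygen O3, the ring runs through the carbonyl carbon C8, then C2, then the alkene carbons C7 and C1, then the methylene carbon C9, which is bonded to O3. The product side has two separate molecules: an open-chain diene, `[CH2:9]=[CH:1]/[CH:7]=[CH:2]\C[Si](C)(C)C`, and carbon dioxide, `O=[C:8]=[O:3]`. Carbon dioxide is built from C8, O3 and the carbonyl oxygen, and O3-C8 rises to a double bond. The diene has C2, C7, C1 and C9 as its four-carbon chain: C2-C7 rises to a double bond, C1-C9 rises to a double bond, and C7-C1 drops to a single bond. No pair of atoms gets a bond it lacked in the reactant. In the reactant, C2 carries one hydrogen and the trimethylsilylmethyl group and is a stereocentre as drawn. C9 carries two hydrogens and is the terminal methylene of the diene. The C2-C7 double bond is drawn cis, with the trimethylsilylmethyl group and C1 on the same side.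

The comparison is of electronic energies in the gas phase; by reaction energy is meant the difference between the separate, relaxed molecules of the two sides; the geometries come from B3LYP-D3(BJ)/def2-SVP and stay the same at both levels. The reaction energy of this step is -0.6 kcal/mol at B3LYP-D3(BJ)/def2-SVP, -8.0 kcal/mol at B3LYP-D3(BJ)/def2-TZVP: a shift of -7.4 kcal/mol. In this class, with 492 steps counted, the median shift is -6.4 kcal/mol and eight of ten fall between -7.1 kcal/mol and -5.9 kcal/mol; this step is among those counted and lies under that span. Given a further step of the class, its reaction energy at B3LYP-D3(BJ)/def2-SVP less 6.4 kcal/mol stands for the one at B3LYP-D3(BJ)/def2-TZVP, with a margin of 0.7 kcal/mol, as far as that span reaches from the median; what the margin covers is the shift's spread among the counted steps, not the error of either level. On this step: -0.6 kcal/mol less 6.4 kcal/mol gives -7.0 kcal/mol, against -8.0 kcal/mol at B3LYP-D3(BJ)/def2-TZVP, a gap of 1.0 kcal/mol, outside the margin.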